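`C[BH-:4](C)[O+:5]=[C:9](C)c1cccc(Cl)c1`

H4-C9 has to be made and B4-H4 has to be broken in `C[BH-:4](C)[O+:5]=[C:9](C)c1cccc(Cl)c1>>C[B:4](C)[O:5][C@@H:9](C)c1cccc(Cl)c1`. The step drawn here, read from left to right, is a hydride shift from boron to carbon in the Lewis adduct of a borane and a carbonyl compound. The left-hand species is the adduct of dimethylborane with an aryl methyl ketone. B4 is four-coordinate, bearing two methyl groups, H4 and O5, and it carries a formal negative charge. O5 carries the formal positive charge and is double-bonded to C9. Beyond O5, C9 bears a methyl group and a benzene ring, and that ring has a chlorine meta to C9. H4 passes from B4 to C9, and C9-O5 drops to a single bond. On the right stands a neutral borinic ester: B4 is three-coordinate, with its two methyl groups and O5, and neither B4 nor O5 carries a formal charge. C9 now has four different substituents, namely the former H4, O5, the methyl group and the ring, and it is drawn with a defined configuration. The zero of every barrier is the reactant at its lowest located minimum; nothing was optimised in a solvent model: the gas-phase geometries are kept, and the energy in such a model is computed on them as they are; every barrier here is an electronic energy at B3LYP-D3(BJ)/def2-SVP. This step's barrier stands at 14.8 kcal/mol in a conductor-like polarizable continuum model of acetonitrile and at 15.6 kcal/mol in the SMD (solvation model based on density) continuum model of acetonitrile; that makes a shift of +0.8 kcal/mol. Taking the 257 counted steps of the class together, eight of ten shifts lie from +0.3 kcal/mol to +0.8 kcal/mol, around a median of +0.6 kcal/mol; this step is one of the counted; it lies at the upper edge of that span. For a further step that belongs to this class, add 0.6 kcal/mol to the value in the conductor-like model of acetonitrile, and the result estimates that step's barrier in the SMD model of acetonitrile, plus or minus 0.3 kcal/mol (so far does the span reach from its median); the margin takes up the spread of the shift: how near a continuum model comes to a real solvent is another matter. Carried out on this step, the rule gives 14.8 kcal/mol plus 0.6 kcal/mol, that is 15.4 kcal/mol, beside 15.6 kcal/mol computed in the SMD model of acetonitrile, a distance of 0.2 kcal/mol, inside the margin; the barrier in the conductor-like model of acetonitrile, left as it is, lies 0.8 kcal/mol from the value computed in the SMD model of acetonitrile.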